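You asked: when methyl azide meets this acetoxy-bearing cyclopentene, which nitrogen ends up on which carbon, and what does each way round come to?

Start with the drawings. In `C[N:8]=[N+:3]=[N-:1]` the three nitrogens form a chain. N8 carries the methyl group, N3 stands in the middle with the formal positive charge, and N1 is the bare terminal nitrogen with the formal negative charge. In `CC(=O)O[C:6]1=[CH:5]CCC1` the double bond sits in a five-membered ring. C6 carries the acetoxy group through its oxygen and also a ring methylene, while C5 carries a hydrogen and the other ring methylene.

So the two ends of the nitrogen chain differ, and the two ends of the double bond differ too. Each end of the chain must find one alkene carbon, and that can happen in two ways.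

Call the way that puts the acetoxy-bearing carbon on the nitrogen with the methyl group the first path: `C[N:8]=[N+:3]=[N-:1].CC(=O)O[C:6]1=[CH:5]CCC1>>CC(=O)O[C@:6]12CCC[C@H:5]1[N:1]=[N:3][N:8]2C`. Its new bonds are N8-C6 and N1-C5, and it leads to `CC(=O)O[C@]12CCC[C@H]1N=NN2C`. The second path puts the acetoxy-bearing carbon on the terminal nitrogen: `C[N:8]=[N+:3]=[N-:1].CC(=O)O[C:6]1=[CH:5]CCC1>>CC(=O)O[C@:6]12CCC[C@H:5]1[N:8](C)[N:3]=[N:1]2`. Its new bonds are N8-C5 and N1-C6, and it leads to `CC(=O)O[C@:6]12CCC[C@H:5]1[N:8](C)[N:3]=[N:1]2`. In both, C5-C6 drops to a single bond and N8-N3 drops to a single bond, and in both transition states the reacting atoms form a ring of five atoms.

What would one expect from these structures alone? The forecaster reasoned that the alkene's filled orbital would donate into the azide's empty orbital. It reasoned that the acetoxy group would push electron density toward C5 and would leave positive character on C6. To the forecaster N1 was the accepting end of the azide and N8 the more nucleophilic end. The matched pairing should then join C5 to N1 and C6 to N8. The forecaster argued that the second path would mismatch the polarization of the two partners. The forecaster expected that the first path would have the lower barrier.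

Energies are given in electronic energy at ωB97M-V/def2-TZVP//B3LYP-D3(BJ)/def2-SVP in the gas phase, unless something else is named, and a barrier is counted from the separated molecules. Now the two barriers. The blind forecast that the acetoxy-bearing carbon at substituted nitrogen path would have the lower barrier does not hold: the barrier in electronic energy above the separated molecules at ωB97M-V/def2-TZVP//B3LYP-D3(BJ)/def2-SVP in the gas phase on the acetoxy-bearing carbon at substituted nitrogen path, 16.8 kcal/mol, and that on the acetoxy-bearing carbon at terminal nitrogen path, 17.0 kcal/mol, are about the same. Put as a gap, the barrier in electronic energy above the separated molecules at ωB97M-V/def2-TZVP//B3LYP-D3(BJ)/def2-SVP in the gas phase of the acetoxy-bearing carbon at terminal nitrogen path and that of the acetoxy-bearing carbon at substituted nitrogen path lie 0.2 kcal/mol apart, which counts as about the same. The acetoxy-bearing carbon at substituted nitrogen path and the acetoxy-bearing carbon at terminal nitrogen path lie too close to name a winner.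

Now look inside the two saddle points. For these structures, by bond order is meant the Wiberg bond order in the IAO basis, by charge the IAO charge, at B3LYP-D3(BJ)/def2-SVP. How far have they come? The transition state is early in both paths. Beside that, the two paths are about the same in the mean share of their change in bond order that the two forming bonds have made and the charge on N1, all at the transition state.

What differs is how evenly the two forming bonds have moved. The synchronicity at the transition state of the acetoxy-bearing carbon at substituted nitrogen path, 0.87, is smaller than that at the transition state of the acetoxy-bearing carbon at terminal nitrogen path, 0.98. For the bonds themselves, at the transition state of the acetoxy-bearing carbon at terminal nitrogen path, N8-C5 and N1-C6 are about equally far along.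

Next come the charges on the atoms that take up the new bonds. Start at the nitrogen that bears the methyl group: the charge on N8 at the transition state of the acetoxy-bearing carbon at terminal nitrogen path, -0.19 e, is more positive than that at the transition state of the acetoxy-bearing carbon at substituted nitrogen path, -0.22 e. On the two ring carbons the first path shows 0.21 e on C6 at the transition state of the acetoxy-bearing carbon at substituted nitrogen path and -0.16 e on C5. The second path shows 0.16 e on C6 at the transition state of the acetoxy-bearing carbon at terminal nitrogen path and -0.13 e on C5.

What of the two products? The reaction energy in electronic energy between the separate, relaxed molecules of the two sides at ωB97M-V/def2-TZVP//B3LYP-D3(BJ)/def2-SVP in the gas phase on the acetoxy-bearing carbon at substituted nitrogen path, -38.7 kcal/mol, and that on the acetoxy-bearing carbon at terminal nitrogen path, -39.1 kcal/mol, are about the same.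

Back to the two barriers once more. The barrier in electronic energy above the separated molecules at B3LYP-D3(BJ)/def2-SVP in the gas phase on the acetoxy-bearing carbon at substituted nitrogen path, 10.5 kcal/mol, and that on the acetoxy-bearing carbon at terminal nitrogen path, 11.3 kcal/mol, are about the same.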